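The starting structures are the azomethine ylide `C=C/[CH:4]=[N+:7](\C)[CH2-:5]` and the alkyne `C1CC1[C:6]#[CH:9]`. In the ylide, N7 carries a formal positive charge and a methyl group. N7 is double-bonded to C4, a carbon that bears a vinyl group and a hydrogen, and singly bonded to C5, a methylene end with a formal negative charge. In the alkyne, the triple bond joins C6, which bears a cyclopropyl group, to C9, which bears a hydrogen. Each molecule thus offers one reacting end that carries a carbon group and one that carries none: C4 against C5, and C6 against C9.

Both C4 and C5 must bond to the alkyne, so a five-membered ring closes around N7. The pairing can go two ways. On the path called substituted carbon at substituted carbon, `C=C/[CH:4]=[N+:7](\C)[CH2-:5].C1CC1[C:6]#[CH:9]>>C=C[C@@H:4]1[N:7](C)[CH2:5][CH:9]=[C:6]1C1CC1`, C4-C6 and C5-C9 form, and the product `C=C[C@H:4]1[C:6](C2CC2)=[CH:9][CH2:5][N:7]1C` has its cyclopropyl group on the ring carbon next to C4. On the path called substituted carbon at unsubstituted carbon, `C=C/[CH:4]=[N+:7](\C)[CH2-:5].C1CC1[C:6]#[CH:9]>>C=C[C@@H:4]1[N:7](C)[CH2:5][C:6](C2CC2)=[CH:9]1`, C4-C9 and C5-C6 form, and the product `C=C[C@H:4]1[CH:9]=[C:6](C2CC2)[CH2:5][N:7]1C` has its cyclopropyl group on the ring carbon next to C5. On either path, C4-N7 drops to a single bond, and the triple bond of the alkyne becomes the double bond of the ring. Three questions are open. How far has each new bond come at each transition state? Are the two new bonds of a path equally far along? How high is each barrier, and can the calculation separate the two paths?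

On each path the reacting atoms form a ring of five atoms at the transition state. Tracking the new bonds takes a measure, and here the bond orders are of Wiberg's kind, in the IAO basis, at B3LYP-D3(BJ)/def2-SVP. Take the pair C4-C6 and C5-C9: C4-C6 has made 14% of its change in bond order at the transition state of the substituted carbon at substituted carbon path, and C5-C9 has made 24% of its change in bond order. Now the pair C4-C9 and C5-C6: C4-C9 has made 20% of its change in bond order at the transition state of the substituted carbon at unsubstituted carbon path, and C5-C6 has made 23% of its change in bond order.

How high do these two transition states stand? Unless something else is named, barriers are counted from the separated molecules and given in electronic energy, in the gas phase, at ωB97M-V/def2-TZVP//B3LYP-D3(BJ)/def2-SVP. For the two paths, the barrier in electronic energy above the separated molecules at ωB97M-V/def2-TZVP//B3LYP-D3(BJ)/def2-SVP in the gas phase on the substituted carbon at unsubstituted carbon path, 1.4 kcal/mol, and that on the substituted carbon at substituted carbon path, 0.5 kcal/mol, are about the same. Set side by side, the barrier in electronic energy above the separated molecules at ωB97M-V/def2-TZVP//B3LYP-D3(BJ)/def2-SVP in the gas phase of the substituted carbon at substituted carbon path and that of the substituted carbon at unsubstituted carbon path lie 0.9 kcal/mol apart, which counts as about the same. The substituted carbon at substituted carbon path and the substituted carbon at unsubstituted carbon path lie too close to name a winner.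

The two products differ in the place of the cyclopropyl group on the ring. For their energies, the reaction energy in electronic energy between the separate, relaxed molecules of the two sides at ωB97M-V/def2-TZVP//B3LYP-D3(BJ)/def2-SVP in the gas phase on the substituted carbon at unsubstituted carbon path, -82.8 kcal/mol, and that on the substituted carbon at substituted carbon path, -83.2 kcal/mol, are about the same.

What sets the two transition states apart? Taking the forming bonds as a pair, the mean share of their change in bond order that the two forming bonds have made at the transition state of the substituted carbon at unsubstituted carbon path, 22%, and that at the transition state of the substituted carbon at substituted carbon path, 19%, are about the same. As for their place along the reaction coordinate, the transition state is early in both paths. How evenly do the two new bonds form on each path? The synchronicity at the transition state of the substituted carbon at substituted carbon path, 0.75, is smaller than that at the transition state of the substituted carbon at unsubstituted carbon path, 0.95. Within the pair C4-C9 and C5-C6, at the transition state of the substituted carbon at unsubstituted carbon path, C5-C6 and C4-C9 are about equally far along.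

A second pair of barriers comes from the geometry calculations themselves: the barrier in electronic energy above the separated molecules at B3LYP-D3(BJ)/def2-SVP in the gas phase on the substituted carbon at substituted carbon path, -2.1 kcal/mol, is lower than that on the substituted carbon at unsubstituted carbon path, -0.2 kcal/mol.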